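In `CC(C)c1cc[c:3]([N+:5]#[C-:9])cc1>>CC(C)c1cc[c:3]([C:9]#[N:5])cc1`, C3-C9 has to be made and C3-N5 has to be broken.

The step drawn here, read from left to right, is a rearrangement of an isocyanide to a nitrile.

What is the starting molecule? It is built on a benzene ring, and the ring has six carbon atoms. Two substituents stand on it, para to each other. One is an isopropyl group, whose central carbon is bonded to the ring and carries two methyl groups. The other is the isocyano group.

Which atom of that group is attached to the ring? It is N5, bonded to the ring carbon C3. C9 stands at the end of the group, bonded to N5 alone, and it carries no hydrogen.

What sits at the reacting atoms? C3 has its two ring neighbours and N5. N5 has C3 and C9 as its two partners and bears the formal positive charge. C9 bears the formal negative charge. N5 and C9 are joined by a triple bond on both sides of the arrow.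

Does anything enter or leave? Nothing does. The drawn step has one molecule on each side, and the two are isomers, with the same atoms in a different connection. The isopropyl group and the rest of the ring are bonded in the product as they are in the reactant.

What is new in the product? The new bond is C3-C9, so the ring carbon C3 now bears the cyano group through its carbon, C9. N5 is the end atom of that group, bonded to C9 alone, and the formal charges of the reactant are gone.

In this class one molecule passes through the saddle point; level, geometries and harmonic frequencies: B3LYP-D3(BJ)/def2-SVP, gas phase; both barriers count from the reactant at its lowest located minimum.

Zero-point energy is what a molecule's vibrations keep at absolute zero; a barrier takes in its change from starting point to saddle point.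

The barrier goes from 42.0 kcal/mol in electronic energy to 40.4 kcal/mol with zero-point energy: by -1.6 kcal/mol.

In the 192 reactions counted for this class the median correction is -1.6 kcal/mol, four in five from -1.8 kcal/mol to -1.6 kcal/mol.

A margin of 0.2 kcal/mol around the electronic barrier less 1.6 kcal/mol took in at least four in five of these reactions: keep it for a further reaction.

For this reaction the median correction gives 40.4 kcal/mol, the computed barrier 40.4 kcal/mol: a gap of 0.0 kcal/mol, inside the margin.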